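`C/[CH:7]=[N+:8](/C)[O-:4].[CH2:9]=[CH2:6]`

Two bonds have to be made in this step: C7-C9 forms between the carbon end of `C/[CH:7]=[N+:8](/C)[O-:4]` and one methylene end of `[CH2:9]=[CH2:6]`, and O4-C6 forms between the oxygen end and the other methylene end. No bond is cut outright. As drawn, C7-N8 drops to a single bond and C9-C6 drops to a single bond, and the formal charges on N8 and O4 are gone in the product `C[C@H:7]1[N:8](C)[O:4][CH2:6][CH2:9]1`. In that product C7, N8, O4, C6 and C9 are joined in a ring, with one methyl group on C7 and one on N8. At the transition state the reacting atoms form a ring of five atoms.

How high is the saddle point that these changes pass through? And is that height one number, or does it depend on how the energy of the same geometries is evaluated? A barrier has a meaning only once its convention is fixed: barriers are counted from the separated molecules; unless something else is named they are given in electronic energy, in the gas phase, at M06-2X/def2-TZVP//B3LYP-D3(BJ)/def2-SVP. Under that convention the calculation finds a barrier in electronic energy above the separated molecules at M06-2X/def2-TZVP//B3LYP-D3(BJ)/def2-SVP in the gas phase that comes to 14.8 kcal/mol.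

What do the other treatments of the same structures give? Side by side, the barrier in electronic energy above the separated molecules in the gas phase, always with the saddle point and the minima on both sides as optimised at B3LYP-D3(BJ)/def2-SVP, comes to 9.3 kcal/mol at B3LYP-D3(BJ)/def2-SVP, 14.0 kcal/mol at B3LYP-D3(BJ)/def2-TZVP, 10.0 kcal/mol at ωB97M-V/def2-SVP and 14.8 kcal/mol at M06-2X/def2-TZVP. Each of them can be set against the level at which the geometries were optimised. With the functional kept and the basis set changed, going from B3LYP-D3(BJ)/def2-SVP to B3LYP-D3(BJ)/def2-TZVP//B3LYP-D3(BJ)/def2-SVP, in electronic energy in the gas phase, raises the barrier, counted from the separated molecules, by 4.7 kcal/mol. With the basis set kept and the functional changed, going from B3LYP-D3(BJ)/def2-SVP to ωB97M-V/def2-SVP//B3LYP-D3(BJ)/def2-SVP, in electronic energy in the gas phase, moves the barrier, counted from the separated molecules, by 0.7 kcal/mol, which counts as about the same.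

What does a surrounding medium do to the same saddle point? For the first continuum, going from the gas phase to a conductor-like polarizable continuum model of toluene at B3LYP-D3(BJ)/def2-SVP, in electronic energy, raises the barrier, counted from the separated molecules, by 1.5 kcal/mol. For the second, going from the gas phase to a conductor-like polarizable continuum model of acetonitrile at B3LYP-D3(BJ)/def2-SVP, in electronic energy, raises the barrier, counted from the separated molecules, by 2.8 kcal/mol.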